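Notes to self on one step, with each number kept next to the question it settles: `C[C:7]#[N+:5][CH2-:4].C[C:8](C)=[CH:6]C(=O)C(F)(F)F>>C[C:7]1=[N:5][CH2:4][C@H:6](C(=O)C(F)(F)F)[C:8]1(C)C`.

On seeing these structures the forecaster thought of C4 as the nucleophilic end of the dipole, because of the formal negative charge on it, but was probably mistaken, as in a simple nitrile ylide that end is usually the nitrile carbon, C7. It reasoned, mistakenly, that C6 would be the natural site of attack for a nucleophile, with the trifluoromethyl ketone draining electron density from it; the ketone in fact makes the β carbon, C8, the electrophilic end of the alkene. The forecaster concluded that C4-C6 would be the leading bond, and that it should be fairly well advanced at the saddle point. C7 would then have to reach C8, and the forecaster argued, again mistakenly, that C8 should be the less electrophilic end of the alkene because of its two methyl groups, when it is the more electrophilic end despite them. The forecaster expected C7-C8 to stay long at the saddle point, and it thought the bond would close mostly after that point. For the barrier, the forecaster reasoned that a high-energy dipole should react readily with an electrophilic alkene. It expected the two methyl groups on C8 to push the barrier up somewhat. The forecaster also expected an early transition state, because the ring closure and the charge redistribution should come mainly after the saddle point.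

The step drawn here, read from left to right, is a 1,3-dipolar cycloaddition of a nitrile ylide to an alkene.

Partner A is `[CH2-:4][N+:5]#[C:7]C`, which bears C4, N5 and C7, and partner B is `C[C:8](C)=[CH:6]C(=O)C(F)(F)F`, which bears C6 and C8.

Now the drawing itself. In partner A, C4 is a methylene end with the formal negative charge, N5 has the formal positive charge, and C7 bears a methyl group and is triple-bonded to N5. In partner B, C8 bears two methyl groups and is double-bonded to C6, and C6 bears one hydrogen and a carbonyl group that carries the trifluoromethyl group. Two bonds form, C7-C8 and C4-C6, and C8-C6 drops to a single bond. The labels pair C4 with C6 and C7 with C8. Walking round the ring of the product gives C4, N5, C7, C8, C6 and back to C4. The product is a five-membered ring with a double bond between carbon and nitrogen in it. The saddle point is s-cis, with the oxygen of the carbonyl group on C6 on the same side of its bond to C6 as the double bond C8-C6.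

How long are the two forming bonds at that saddle point? The optimised structure has C7-C8 measuring 2.31 Å at the transition state. The forecast of 2.95 Å for C7-C8 came out 0.64 Å too long. The other forming bond comes out as C4-C6 measuring 2.86 Å. The forecast of 2.20 Å for C4-C6 came out 0.66 Å too short. For scale, the finished ring has C7-C8 measuring 1.54 Å at the product end of the path and C4-C6 measuring 1.57 Å.

Next question: how far have the bonds come in terms of order? The charges are IAO charges and the bond orders are of Wiberg's kind, in the IAO basis, at B3LYP-D3(BJ)/def2-SVP. The saddle point carries C7-C8 with a bond order of 0.26 at the transition state and C4-C6 with a bond order of 0.09. C7-C8 has covered 25% of the way to its product bond order, and C4-C6 has covered 9% of the way to its product bond order. The two forming bonds have made 17% of their change in bond order on average. The structure also has a synchronicity of 0.53 at the transition state. The blind forecast that the transition state would be early holds: the transition state is early. At the transition state, C4-C6 is less advanced than C7-C8. Inside the partners, the same structure has C8-C6 with a bond order of 1.49 at the transition state and C4-N5 with a bond order of 1.53.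

What passes between the partners at that point? Partner A has given up 0.26 e of charge at the transition state, and partner B has taken up 0.26 e of charge at the transition state. On the frontier orbitals, the gap from the HOMO of partner B to the LUMO of partner A at B3LYP-D3(BJ)/def2-SVP, 7.3 eV, is larger than the gap from the HOMO of partner A to the LUMO of partner B at B3LYP-D3(BJ)/def2-SVP, 3.1 eV.

Now the energies. Here the level is PBE0-D3(BJ)/def2-TZVP//B3LYP-D3(BJ)/def2-SVP in the gas phase, energies are told in free energy (low modes after Grimme, 1 M) and a barrier is measured from the complex of the two partners, save where something else is named. What does it cost to bend each partner into shape? The electronic distortion energy of partner B at B3LYP-D3(BJ)/def2-SVP in the gas phase, 6.4 kcal/mol, is larger than that of partner A, 4.9 kcal/mol. Opposite that cost stands an electronic interaction energy of -17.4 kcal/mol between the two distorted partners at the transition state at B3LYP-D3(BJ)/def2-SVP in the gas phase. Over the whole step the calculation has a reaction energy that comes to -56.6 kcal/mol in free energy (low modes after Grimme, 1 M) between the minima at the two ends of the path at PBE0-D3(BJ)/def2-TZVP//B3LYP-D3(BJ)/def2-SVP in the gas phase.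

How high is the climb, then? Keeping the structures of the saddle point and of the minima on both sides as B3LYP-D3(BJ)/def2-SVP gave them, the barrier in free energy (low modes after Grimme, 1 M) above the complex of the two partners in the gas phase is 3.7 kcal/mol at B3LYP-D3(BJ)/def2-SVP, 2.4 kcal/mol at PBE0-D3(BJ)/def2-SVP, 5.1 kcal/mol at ωB97M-V/def2-TZVP, 5.7 kcal/mol at ωB97X-D/def2-TZVP and 2.5 kcal/mol at PBE0-D3(BJ)/def2-TZVP. The blind forecast of 12.5 kcal/mol for the barrier in free energy (low modes after Grimme, 1 M) above the complex of the two partners at PBE0-D3(BJ)/def2-TZVP//B3LYP-D3(BJ)/def2-SVP in the gas phase came out 10.0 kcal/mol too high.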